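`N[CH:3]=[CH2:2].[OH:5][CH:4]=[CH2:8]`

Two bonds have to be made here and one has to go: C2-H5 forms, C3-C8 forms, and O5-H5 breaks. The partners are `N[CH:3]=[CH2:2]`, an alkene carrying an amino group on C3, and `[OH:5][CH:4]=[CH2:8]`, an alkene carrying a hydroxyl group on C4. The product is `N[CH:3]([CH2:8][CH:4]=[O:5])[CH3:2]`, an amine with an aldehyde two carbons away.

Reading the drawings atom by atom shows what accompanies these changes. C3-C2 drops to a single bond, and C8-C4 drops to a single bond as well. C4-O5 rises to a double bond, which gives the aldehyde. H5 leaves the oxygen and ends on the methylene end C2, turning it into a methyl group. At the saddle point the reacting atoms H5, C2, C3, C8, C4 and O5 form a ring of six atoms, and everything happens in the same step.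

What does it cost to bring the two molecules up to that ring? And how much does the answer depend on the method chosen for the energy? A convention is needed before any figure: energies are given in electronic energy at B3LYP-D3(BJ)/def2-SVP in the gas phase, unless something else is named, and a barrier is counted from the separated molecules.

For the climb, the calculation gives a barrier of 12.0 kcal/mol in electronic energy above the separated molecules at B3LYP-D3(BJ)/def2-SVP in the gas phase. The same functional can be taken in its plain form, as a single point on these optimised structures, and then the calculation gives a barrier of 17.1 kcal/mol in electronic energy above the separated molecules at B3LYP/def2-SVP//B3LYP-D3(BJ)/def2-SVP in the gas phase. In the calculation, going from B3LYP-D3(BJ)/def2-SVP to B3LYP/def2-SVP//B3LYP-D3(BJ)/def2-SVP, in electronic energy in the gas phase, raises the barrier, counted from the separated molecules, by 5.0 kcal/mol.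

Next comes a different functional with a different basis set, again on the same structures, and here the calculation gives a barrier of 21.0 kcal/mol in electronic energy above the separated molecules at M06-2X/def2-TZVP//B3LYP-D3(BJ)/def2-SVP in the gas phase. By the calculation, going from B3LYP-D3(BJ)/def2-SVP to M06-2X/def2-TZVP//B3LYP-D3(BJ)/def2-SVP, in electronic energy in the gas phase, raises the barrier, counted from the separated molecules, by 8.9 kcal/mol.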